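`O=C(c1cc[c:9]([N+:1]#[C-:7])cc1)C(F)(F)F`

On the left, C9 is a carbon of a benzene ring, and it carries N1, which is triply bonded to the terminal C7. N1 bears the formal plus charge and C7 the formal minus charge. Across the ring from C9 sits a trifluoroacetyl group, a ketone carbonyl bearing a trifluoromethyl group.

What does the step do? The drawn reaction is `O=C(c1cc[c:9]([N+:1]#[C-:7])cc1)C(F)(F)F>>O=C(c1cc[c:9]([C:7]#[N:1])cc1)C(F)(F)F`. The step drawn here, read from left to right, is a rearrangement of an isocyanide to a nitrile. C9-C7 forms and C9-N1 breaks, so C7 becomes the atom on the ring and N1 becomes the terminal atom.

How high should the climb be? The forecaster pictured C9 bridging N1 and C7 at the saddle point. It reasoned that this bridged arrangement would cost energy. It expected a strong carbon-nitrogen bond to be partly broken before the new carbon-carbon bond was well developed. It thought the pi system of the ring should help somewhat at the bridging carbon. The trifluoroacetyl group should make the ring electron-poor and the migrating carbon less nucleophilic, and that should raise the barrier slightly.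

Which way should the overall energy go? The forecaster reasoned that the cyano group would be intrinsically preferred over the isocyanide group. It expected a normal triple bond and a strong carbon-carbon single bond to make the step release energy regardless of substitution. The electron-poor ring should change that only slightly.

What does the calculation say about the climb? Energies are given in electronic energy at ωB97M-V/def2-TZVP//B3LYP-D3(BJ)/def2-SVP in the gas phase, unless something else is named, and a barrier is counted from the reactant at its lowest located minimum. The calculation finds a 37.6 kcal/mol barrier in electronic energy above the reactant at its lowest located minimum at ωB97M-V/def2-TZVP//B3LYP-D3(BJ)/def2-SVP in the gas phase. The blind forecast of 38.0 kcal/mol for the barrier in electronic energy above the reactant at its lowest located minimum at ωB97M-V/def2-TZVP//B3LYP-D3(BJ)/def2-SVP in the gas phase came out 0.4 kcal/mol too high, which counts as a hit.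

How much does that number depend on the level of theory? Keeping the structures of the saddle point and of the minima on both sides as B3LYP-D3(BJ)/def2-SVP gave them, the barrier in electronic energy above the reactant at its lowest located minimum in the gas phase is 42.6 kcal/mol at B3LYP-D3(BJ)/def2-SVP, 38.3 kcal/mol at PBE0-D3(BJ)/def2-TZVP, 38.9 kcal/mol at ωB97X-D/6-311+G(d,p), 39.4 kcal/mol at ωB97X-D/def2-TZVP and 37.6 kcal/mol at ωB97M-V/def2-TZVP. Set against the level that supplied the structures, going from B3LYP-D3(BJ)/def2-SVP to PBE0-D3(BJ)/def2-TZVP//B3LYP-D3(BJ)/def2-SVP, in electronic energy in the gas phase, lowers the barrier, counted from the reactant at its lowest located minimum, by 4.3 kcal/mol. In the next comparison, going from B3LYP-D3(BJ)/def2-SVP to ωB97X-D/6-311+G(d,p)//B3LYP-D3(BJ)/def2-SVP, in electronic energy in the gas phase, lowers the barrier, counted from the reactant at its lowest located minimum, by 3.8 kcal/mol. In the third comparison, going from B3LYP-D3(BJ)/def2-SVP to ωB97X-D/def2-TZVP//B3LYP-D3(BJ)/def2-SVP, in electronic energy in the gas phase, lowers the barrier, counted from the reactant at its lowest located minimum, by 3.2 kcal/mol.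

What does a surrounding continuum do to the barrier? Each of two solvents comes with two continuum models. For the first solvent, going from the gas phase to a conductor-like polarizable continuum model of acetonitrile at B3LYP-D3(BJ)/def2-SVP, in electronic energy, moves the barrier, counted from the reactant at its lowest located minimum, by 0.6 kcal/mol, which counts as about the same. In its second model, going from the gas phase to the SMD (solvation model based on density) continuum model of acetonitrile at B3LYP-D3(BJ)/def2-SVP, in electronic energy, moves the barrier, counted from the reactant at its lowest located minimum, by 0.2 kcal/mol, which counts as about the same. For the other solvent, going from the gas phase to a conductor-like polarizable continuum model of toluene at B3LYP-D3(BJ)/def2-SVP, in electronic energy, moves the barrier, counted from the reactant at its lowest located minimum, by 0.3 kcal/mol, which counts as about the same. In the last model, going from the gas phase to the SMD (solvation model based on density) continuum model of toluene at B3LYP-D3(BJ)/def2-SVP, in electronic energy, moves the barrier, counted from the reactant at its lowest located minimum, by 0.2 kcal/mol, which counts as about the same.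

Where does the step lead? The path has a reaction energy in electronic energy between the minima at the two ends of the path at ωB97M-V/def2-TZVP//B3LYP-D3(BJ)/def2-SVP in the gas phase that comes to -18.8 kcal/mol. The geometry's own level gives a reaction energy in electronic energy between the minima at the two ends of the path at B3LYP-D3(BJ)/def2-SVP in the gas phase that comes to -18.5 kcal/mol. The two sides show a reaction energy in electronic energy between the separate, relaxed molecules of the two sides at ωB97M-V/def2-TZVP//B3LYP-D3(BJ)/def2-SVP in the gas phase that comes to -18.8 kcal/mol. The blind forecast of -25.0 kcal/mol for the reaction energy in electronic energy between the separate, relaxed molecules of the two sides at ωB97M-V/def2-TZVP//B3LYP-D3(BJ)/def2-SVP in the gas phase came out 6.2 kcal/mol too low.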